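`CO[C:3]1=[N:7][C@H:1](c2ccncc2)[CH2:4]1`

How far does C4-C1 stretch at the top of the climb in `CO[C:3]1=[N:7][C@H:1](c2ccncc2)[CH2:4]1>>CO[C:3](/[N:7]=[CH:1]/c1ccncc1)=[CH2:4]`?

The left-hand structure holds a small ring with a carbon-nitrogen double bond inside it, and that ring has four members. Walking round it, C3 carries the methoxy group and is double-bonded to N7. N7 is joined to C1, and C1 carries one hydrogen and the pyridine ring. C4, a methylene, is bonded to both C1 and C3. The right-hand structure is an open chain hanging from the pyridine ring. C4 is now a methylene end double-bonded to C3, C3 still holds the methoxy group, and N7 links C3 to C1 through a single bond and a double bond. The methoxy group and the pyridine ring keep their bonds as drawn.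

Counting bonds, one breaks: C4-C1. C4-C3 rises to a double bond, and N7-C1 rises to a double bond. C3-N7 drops to a single bond.

The step drawn here, read from left to right, is a four-electron ring opening of a 1-azetine.

A few things stay open. How long is the breaking bond at the saddle point? Do the other three bonds move along with it, or does one of them hang back? What happens to the charge on C4 and C1, the two ends of the bond that breaks? And what does the whole change cost in energy?

Start with the length. The ring bond begins with a C4-C1 distance of 1.57 Å at the reactant end of the path, and the saddle point shows a C4-C1 distance of 2.17 Å at the transition state.

For the remaining bonds and the charges, charges are IAO charges and bond orders are Wiberg bond orders in the IAO basis, at B3LYP-D3(BJ)/def2-SVP. The breaking bond has a C4-C1 bond order of 0.53 at the transition state, and C4-C1 stands at 49% of its change in bond order. The other three bonds that change show a C4-C3 bond order of 1.26, an N7-C1 bond order of 1.27 and a C3-N7 bond order of 1.48. Along the path the bonds change in one stage, and the saddle point is central.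

Now the two ends of the breaking bond. The calculation places -0.29 e on C4 at the reactant end of the path and -0.38 e on C4 at the transition state. At the other end it places 0.02 e on C1 at the reactant end of the path and 0.05 e on C1 at the transition state.

That leaves the cost. Barriers are counted from the minimum at the reactant end of the path; unless something else is named they are given in electronic energy, in the gas phase, at ωB97M-V/def2-TZVP//B3LYP-D3(BJ)/def2-SVP. The step meets a barrier in electronic energy above the minimum at the reactant end of the path at ωB97M-V/def2-TZVP//B3LYP-D3(BJ)/def2-SVP in the gas phase that comes to 35.3 kcal/mol. The open chain stands at the end of the path with a reaction energy of 6.4 kcal/mol in electronic energy between the minima at the two ends of the path at ωB97M-V/def2-TZVP//B3LYP-D3(BJ)/def2-SVP in the gas phase.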